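One saddle point of this step comes with two barriers: how far apart do they stand, and what margin do I keep on a further step of its class?

Look at what sits on the reacting atoms in `[BH3-:6][NH3+:3].C1CC1[N:9]=[CH2:2]>>[BH2:6][NH2:3].C1CC1[NH:9][CH3:2]`. In the amine borane, B6 bears three hydrogens, H6 among them, and a formal negative charge; its neighbour N3 bears three hydrogens, H3 among them, and a formal positive charge. In the imine, N9 bears a cyclopropyl group and is double-bonded to C2, a methylene end with two hydrogens.

The step drawn here, read from left to right, is a transfer of two hydrogens from an amine borane to an imine.

H3-N3 and B6-H6 break; H3-N9 and H6-C2 form, and C2-N9 drops to a single bond. On the right stand `[BH2:6][NH2:3]`, with two hydrogens each on B6 and N3 and no formal charges, and `[CH3:2][NH:9]C1CC1`, where C2 now bears three hydrogens and N9 bears the former H3.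

The two barriers are taken from the separated molecules; one level serves throughout, B3LYP-D3(BJ)/def2-SVP, for geometries and harmonic frequencies too; free energies are for ideal gases at 1 atm each, 298.15 K; in this class two molecules meet at the saddle point. To the electronic barrier are added the changes in zero-point energy and thermal enthalpy and the entropy term, which is minus the temperature times the change in entropy. In electronic energy the barrier is 5.6 kcal/mol, in free energy 15.0 kcal/mol: this step's correction comes to +9.4 kcal/mol. +11.6 kcal/mol is the entropy term by itself: where two molecules moved and turned freely, one unit does so at the saddle point, and the rest has become vibration. Among 84 steps of this class the correction runs from +9.1 kcal/mol to +11.7 kcal/mol in four cases of five, with +10.3 kcal/mol as its median; the step told here lies inside that range. Adding 10.3 kcal/mol to the electronic barrier of each of these steps gave the one in free energy to within 1.4 kcal/mol in at least four cases in five: the margin to keep. Here: 5.6 kcal/mol plus 10.3 kcal/mol makes 15.9 kcal/mol, against 15.0 kcal/mol computed: 0.9 kcal/mol apart, inside the margin. With the geometries unchanged, a better level, ωB97M-V/def2-TZVP, gives this step an electronic barrier of 13.2 kcal/mol.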